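`C[C:7](=O)[CH2:6][CH:5](C)[C:2](N)=O`

In this step one carbon-carbon bond has to be made and two have to be broken: C2-C7 forms, C5-C2 and C6-C7 break, and C5-C6 rises to a double bond. The reactant `C[C:7](=O)[CH2:6][CH:5](C)[C:2](N)=O` is an open chain. C7 is a ketone carbon that also bears a methyl group, C2 is the carbon of the amide group, and the two are linked through C6 and C5. C5 carries a further methyl group. The products divide these atoms between two molecules: `C[CH:5]=[CH2:6]` holds C5 and C6 with their double bond, and `C[C:7](=O)[C:2](N)=O` holds C7 bonded to C2. So the chain is cut into two pieces, and the amide carbon passes from C5 to C7.

At the saddle point of this step, the reacting atoms form a ring of four atoms. That saddle point and the minima on both sides of it were optimised at B3LYP-D3(BJ)/def2-SVP in the gas phase. Every other level here is a single point on those geometries. What barrier belongs to the level of the geometries themselves? What barrier does each of the other levels give, and what reaction energy goes with it? How far, and in which direction, does each single point stand from the level of the geometries?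

The level is B3LYP-D3(BJ)/def2-SVP in the gas phase and the energies are given in electronic energy, unless something else is named; a barrier is counted from the minimum at the reactant end of the path. For the step as drawn, the calculation finds a barrier of 75.2 kcal/mol in electronic energy above the minimum at the reactant end of the path at B3LYP-D3(BJ)/def2-SVP in the gas phase. The single points begin with a barrier of 76.2 kcal/mol in electronic energy above the minimum at the reactant end of the path at B3LYP/def2-SVP//B3LYP-D3(BJ)/def2-SVP in the gas phase. The two remaining levels carry other functionals and another basis set. Of these, the calculation has a barrier of 79.1 kcal/mol in electronic energy above the minimum at the reactant end of the path at M06-2X/def2-TZVP//B3LYP-D3(BJ)/def2-SVP in the gas phase. The last in the order brings a barrier of 79.7 kcal/mol in electronic energy above the minimum at the reactant end of the path at ωB97M-V/def2-TZVP//B3LYP-D3(BJ)/def2-SVP in the gas phase.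

Now the reaction energies, with the levels in the same order. The step has a reaction energy of 20.8 kcal/mol in electronic energy between the minima at the two ends of the path at B3LYP-D3(BJ)/def2-SVP in the gas phase. Then comes a reaction energy of 18.8 kcal/mol in electronic energy between the minima at the two ends of the path at B3LYP/def2-SVP//B3LYP-D3(BJ)/def2-SVP in the gas phase. The next entry is a reaction energy of 22.2 kcal/mol in electronic energy between the minima at the two ends of the path at M06-2X/def2-TZVP//B3LYP-D3(BJ)/def2-SVP in the gas phase. The series closes with a reaction energy of 22.4 kcal/mol in electronic energy between the minima at the two ends of the path at ωB97M-V/def2-TZVP//B3LYP-D3(BJ)/def2-SVP in the gas phase.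

How far do the two remaining levels stand from the level of the geometries for the barrier of this one saddle point? In electronic energy in the gas phase, the change from B3LYP-D3(BJ)/def2-SVP to M06-2X/def2-TZVP//B3LYP-D3(BJ)/def2-SVP raises the barrier, counted from the minimum at the reactant end of the path, by 3.9 kcal/mol. For the last level in the order, in electronic energy in the gas phase, the change from B3LYP-D3(BJ)/def2-SVP to ωB97M-V/def2-TZVP//B3LYP-D3(BJ)/def2-SVP raises the barrier, counted from the minimum at the reactant end of the path, by 4.5 kcal/mol.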